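On the left of `O[CH:6]=[O:2].[H]/N=[C:3](/C)[O:4]C>>[H]/N=[C:3](/C)[O:2][CH:6](O)[O:4]C`, C6 of formic acid bears a hydrogen and a hydroxyl group besides its double bond to O2, while C3 of the second molecule bears a methyl group and a doubly bonded nitrogen with its hydrogen besides O4, the oxygen of a methoxy group. The steps classed with this one are steps that start from two molecules, taken from a public data set and computed anew; they share one pattern of bonds with it: two carbon-oxygen bonds form, a carbon-oxygen bond breaks and a carbon-oxygen double bond becomes a single bond. The class takes in which changing bonds share an atom and leaves out all else in a structure; in size the members go up to 10 non-hydrogen atoms. The step moves the methoxy oxygen from one carbon to the other. On the formic acid side, O4-C6 forms and C6-O2 drops to a single bond; on the other side, C3-O2 forms and C3-O4 breaks. At the saddle point the reacting atoms C3, O2, C6 and O4 form a ring of four atoms, each of its four edges being one of the changing bonds. The product has O2 as a bridge between C3 and C6. C6 is now a saturated carbon with four singly bonded neighbours: a hydrogen, the hydroxyl group, O2 and the methoxy oxygen O4. C3 now bears O2 in the place of O4. Barriers from the separated molecules, in electronic energy, in the gas phase, on geometries optimised at B3LYP-D3(BJ)/def2-SVP. From B3LYP-D3(BJ)/def2-SVP to ωB97M-V/def2-TZVP this step's barrier goes from 50.9 kcal/mol to 54.9 kcal/mol: by +4.0 kcal/mol. That move has a median of +2.9 kcal/mol in its class (102 steps computed alike) and runs from +1.4 kcal/mol to +4.6 kcal/mol in eight of ten: this step lies inside that span. What carries over to a next step computed alike is the barrier at B3LYP-D3(BJ)/def2-SVP plus the class's median, with an allowance of 1.7 kcal/mol, as an estimate of the barrier at ωB97M-V/def2-TZVP: in the class itself that held for eight of ten or more of the steps. This step's own two misses: 4.0 kcal/mol with nothing added, 1.1 kcal/mol with the median added (53.8 kcal/mol against 54.9 kcal/mol); the second is within the allowance. This step is itself among the 102 steps counted.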